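Two aromatic rings joined by a single carbon-carbon bond form the core of all three structures discussed here, and in each a pyridine ring carries a substituted phenyl ring on that bond. Each shows a rotation about the bond that joins two aromatic rings, by way of the flat form. The discussion takes the structures in turn, beginning in each case with the groups carried by the two rings and then the atoms flanking the bond. OrbMol v2 (a neural network potential) supplied the geometries and energies.

The first case is `c1ccc2c(c1)nc([nH]2)-c1nc([c:5]([C:3]#N)[c:1](-[c:6]2[c:2](cc(Cl)c[cH:8]2)O)[cH:4]1)N`, molecule A. Its pyridine ring holds an amino group between C5 and the ring nitrogen, and a benzimidazole unit on the carbon between that nitrogen and C4. The bond C1-C6 joins this ring to a phenyl ring with a chlorine opposite C6. Next to the axis of molecule A, C4 bears a hydrogen, C5 bears a cyano group, C8 bears a hydrogen and C2 bears a hydroxy group. Going through the plane brings C5 of molecule A past C8 and C4 past C2. The twist about C1-C6 of molecule A reads 0° at the saddle point, against about 55° in the first minimum and about 55° in the second minimum. On the edge where C5 of molecule A faces C8, the closest contact at the saddle point is C3···H8 at 2.08 Å.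

The second case is `C1CCN(c2n[cH:16][c:14](-[c:12]3[c:9](c(Cl)cc[cH:11]3)Cl)[c:10]([C:15]#N)c2)CCC1`, molecule B. An azepane ring hangs from its pyridine ring through the azepane nitrogen, on the carbon adjacent to the pyridine nitrogen. The bond C14-C12 joins the pyridine ring to a phenyl ring with a second chlorine beside C9. Next to the axis of molecule B, C16 bears a hydrogen, C10 bears a cyano group, C11 bears a hydrogen and C9 bears a chlorine. In the flat form of molecule B C10 lines up with C11, and C16 with C9. The twist about C14-C12 of molecule B is about 60° in the first minimum, 0° at the transition state and about 60° in the second minimum. At the transition state, where C10 of molecule B meets C11, C15···H11 is down to 2.03 Å.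

The third case is `CC(C)(N1CCC(CC1)c1nc2[c:18]([c:17](-[c:20]3[c:23]([Cl:19])cc(c[cH:21]3)F)[cH:22]1)cc[n+](c2-c1c(Cl)cccc1Cl)[O-])C`, molecule C. Here two pyridine rings share a bond, and one of them bears an oxide on its nitrogen and a dichlorophenyl ring on the adjacent carbon. The other holds a piperidine ring, with a tertiary butyl group on the piperidine nitrogen, and the bond C20-C17 joins it to a phenyl ring with a fluorine opposite C20. Next to the axis of molecule C, C18 belongs to a fused ring, C22 bears a hydrogen, C23 bears a chlorine and C21 bears a hydrogen. Going through the plane brings C23 of molecule C past C22 and C21 past C18. The twist about C20-C17 of molecule C reads 9° at the saddle, against about 70° in the first minimum and about 65° in the second minimum. On the edge where C23 of molecule C faces C22, the closest contact at the transition state is Cl19···H22 at 2.25 Å.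

The flanking positions carry different groups from case to case. How do the three barriers rank?

The zero is the starting form, with gas-phase electronic energy. The computation shows a barrier of 7.8 kcal/mol for molecule A and a barrier of 14.0 kcal/mol for molecule B. The same treatment arrives at a barrier of 20.3 kcal/mol for molecule C. One starting conformer of each molecule was followed. The end minus the start of molecule A comes to 0.1 kcal/mol, and the two count as level. Each molecule has one computed saddle point here, and more may exist. End minus start of molecule B comes to 0.1 kcal/mol, and the two count as level. The end minus the start of molecule C comes to 0.0 kcal/mol, and the two count as level. Ranked by rising barrier: molecule A, molecule B, molecule C. The rings around each axis also carry their own distant groups, from the benzimidazole unit to the azepane and piperidine rings. These are different molecules, so a gap in barrier need not come from the axis alone. All the figures here come from that one treatment, applied alike to the three structures. The potential aims to copy ωB97M-V/def2-TZVPD.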